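`O=[C:7]([CH:3]=[N+:4]=[N-:1])[CH2:2]Cc1cccc(F)c1`

C2-C3 forms, C2-C7 breaks and C3-N4 breaks, all three in the same step. In that step C7-C3 also rises to a double bond, and N4-N1 rises from the double bond of the drawing to a triple bond. The labelled reaction is `O=[C:7]([CH:3]=[N+:4]=[N-:1])[CH2:2]Cc1cccc(F)c1>>[N:1]#[N:4].O=[C:7]=[CH:3][CH2:2]Cc1cccc(F)c1`.

The reactant is `[N-:1]=[N+:4]=[CH:3][C:7](=O)[CH2:2]Cc1cccc(F)c1`, an open-chain ketone with no net charge. Its carbonyl carbon, C7, carries the carbonyl oxygen and two carbon neighbours. One neighbour is C3, a carbon with a single hydrogen at the end of the diazo unit: C3 is doubly bonded to N4, which bears the formal positive charge, and N4 is doubly bonded to N1, which bears the formal negative charge. The other neighbour is C2, a methylene carbon. C2 is joined to a second methylene group, and that group is joined to a benzene ring with a fluorine atom meta to the chain. The substituent on C2 is thus a benzyl group bearing that fluorine.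

Two products leave the step. N1 and N4 depart as dinitrogen, `N#N`. The other product is the ketene `O=[C:7]=[CH:3][CH2:2]Cc1cccc(F)c1`, which has no formal charges. In it the carbonyl oxygen still stands on C7 and the single hydrogen still stands on C3, while C2 now stands on C3 with its two hydrogens and its benzyl group. The side chain has thus moved as a unit from C7 to C3. The fluorine atom stays meta to the chain on the benzene ring, and the ring carbons take no part in the bond changes as drawn.

A card of this reaction's class is counted over 56 reactions that we have computed ourselves, each with a path that joins its two ends; each is, as drawn, a Wolff rearrangement; all of them start from a diazoketone in which a primary carbon shifts (Wolff). At ωB97M-V/def2-TZVP//B3LYP-D3(BJ)/def2-SVP in the gas phase, all energies are electronic; a barrier counts from the minimum at the reactant end of the path. On the card the middle eight tenths of the barriers run from 33.0 kcal/mol to 36.1 kcal/mol, around a median of 34.0 kcal/mol. As an estimate for a member left out, the median of the others has a mean absolute error of 1.0 kcal/mol; for 88% of the members it lies within two kcal/mol. Left out in its turn, this reaction is given 34.0 kcal/mol. Its calculated barrier is 32.9 kcal/mol. Among the card's barriers this one lies at the lower edge of the span that holds eight of ten. The estimate is 1.1 kcal/mol too high; this miss is about as large as the card's mean error, 1.0 kcal/mol. At the saddle point, C2-C3 measures 2.20 Å to 2.24 Å in eight of ten of the card's reactions, 2.22 Å by the card's estimate and 2.22 Å in the calculation; C2-C7 measures 1.59 Å to 1.64 Å in eight of ten of the card's reactions, 1.60 Å by the card's estimate and 1.59 Å in the calculation; C3-N4 measures 2.11 Å to 2.23 Å in eight of ten of the card's reactions, 2.19 Å by the card's estimate and 2.20 Å in the calculation. By how far its bonds have changed, this is an early transition state.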